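Which bonds between labelled atoms have to be made and broken in `N[N:1](O)[C:6](=O)[O:3][CH3:9]>>N[N:1](O)[CH3:9].O=[C:6]=[O:3]`? In this step a carbon-nitrogen bond forms, a carbon-nitrogen bond breaks, a carbon-oxygen bond breaks and a carbon-oxygen single bond becomes a double bond; the steps of its class, steps that start from one molecule, taken from two public data sets and computed anew, all share this pattern of bonds between the same elements. Of a structure only the changing bonds, and which of them have an atom in common, decide on membership; 10 non-hydrogen atoms is the largest member's size.

What do the labels say? C9-N1 is the bond to make, and it joins the methyl carbon to a nitrogen. C9-O3 and N1-C6 are the two bonds to break, and C6-O3 rises to a double bond. What do you have at the start? You have one open-chain molecule, `[CH3:9][O:3][C:6](=O)[N:1](N)O`, a methyl ester of a carbamic acid. Go along it and you meet the methyl carbon C9 on O3, O3 on the carbonyl carbon C6, and C6 on N1. What else sits at those atoms? C9 carries three hydrogens. C6 carries a doubly bonded oxygen that has no label. N1 carries an amino group and a hydroxyl group. Where does the methyl group end up? It ends up on N1: in `[CH3:9][N:1](N)O`, N1 bears methyl where it bore C6. C6 and O3 depart with the unlabelled oxygen as carbon dioxide, `O=[C:6]=[O:3]`, a molecule with two carbon-oxygen double bonds. And the transition state? At the saddle point the reacting atoms C9, N1, C6 and O3 form a ring of four atoms.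

Barriers from the minimum at the reactant end of the path, in electronic energy, in the gas phase, on geometries optimised at B3LYP-D3(BJ)/def2-SVP. Between B3LYP/def2-SVP and B3LYP-D3(BJ)/def2-SVP this step's barrier moves by -1.0 kcal/mol: from 58.1 kcal/mol to 57.1 kcal/mol. In its class, 128 steps computed alike, the same change comes to -0.9 kcal/mol in the median and to between -2.0 kcal/mol and -0.4 kcal/mol in eight of ten: this step lies inside that span. The class's median move, -0.9 kcal/mol, is smaller than the allowance, so it is the allowance that counts; for a next step computed alike expect the barrier at B3LYP-D3(BJ)/def2-SVP within 1.1 kcal/mol of its barrier at B3LYP/def2-SVP plus the class's median: in the class itself that held for eight of ten or more of the steps. If nothing is added, this step's barrier at B3LYP/def2-SVP is 1.0 kcal/mol off the one at B3LYP-D3(BJ)/def2-SVP; once the median is added the distance is 0.1 kcal/mol (the sum: 57.2 kcal/mol): within the allowance. This step is one of the 128 steps counted.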